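Note to self: start from the groups around the reacting atoms in `C[C:8](=[O:2])[C:6](c1ccccn1)=[C:5]=[O:3].[CH:10]#[CH:4]>>C[c:8]1[o:2][cH:10][cH:4][c:5](=[O:3])[c:6]1-c1ccccn1`. C6 carries a pyridine ring, joined through the ring carbon next to the ring nitrogen, and is bonded to C8, a ketone carbon that carries a methyl group. As drawn, from left to right, this step is a [4+2] cycloaddition of an alpha-oxoketene with an alkyne to a 4H-pyran-4-one.

The left-hand molecule, `C[C:8](=[O:2])[C:6](=[C:5]=[O:3])c1ccccn1`, is the oxoketene. C6 has three neighbours: C8, C5 and the pyridine carbon. C5 has two, C6 and O3, and both of its bonds are drawn double, so C6, C5 and O3 form a cumulated chain. C8 is double-bonded to O2 and single-bonded to C6 and the methyl carbon. Read from one end, O2, C8, C6 and C5 are a chain of four atoms joined by a double bond, a single bond and a double bond, in that order. The other molecule, `[CH:10]#[CH:4]`, is acetylene: C10 and C4 each carry one hydrogen and share a triple bond, with no other group on either end.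

The labels pair the ends of the chain with the alkyne carbons: O2-C10 forms and C5-C4 forms, which makes two new bonds. Read with localised double bonds in the product, C8-C6 rises to a double bond, O2-C8 drops to a single bond, C6-C5 drops to a single bond, and C10-C4 drops to a double bond. No bond inside the methyl group or the pyridine ring changes as drawn. No hydrogen moves and no atom leaves, so every atom of both molecules ends up in the product.

New in `C[c:8]1[o:2][cH:10][cH:4][c:5](=[O:3])[c:6]1-c1ccccn1` is a six-membered ring of O2, C10, C4, C5, C6 and C8: O2 is now a ring oxygen, C8 bears the methyl group, C6 the pyridine ring, C5 the exocyclic oxygen O3, and C10 and C4 one hydrogen each.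

B3LYP-D3(BJ)/def2-SVP for energies, geometries and harmonic frequencies alike, ideal gases at 298.15 K and 1 atm each; in this class two molecules meet at the saddle point, and barriers count from the separated molecules. The Gibbs free energy of activation is the electronic barrier plus the changes in zero-point energy and thermal enthalpy, plus the entropy term, which is minus the temperature times the change in entropy. The barrier goes from 20.2 kcal/mol in electronic energy to 31.5 kcal/mol in free energy: by +11.3 kcal/mol. The entropy term alone comes to +11.2 kcal/mol: at the saddle point two molecules move as one unit, and free motion has turned into vibration. Four in five of 239 counted reactions of the class show a correction from +11.4 kcal/mol to +13.9 kcal/mol, median +12.7 kcal/mol; here it lies under that range. For a further reaction of the class: its electronic barrier plus 12.7 kcal/mol, margin 1.3 kcal/mol: enough in at least four of five counted reactions. This reaction's own sum, 32.9 kcal/mol, misses the computed 31.5 kcal/mol by 1.4 kcal/mol: outside the margin.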